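`[CH2:1]=[NH+:5][CH2-:2].FC(F)(F)[C:8]1=[CH:3]CCCC1`

I have to make two bonds, C1-C8 and C2-C3, in this step: `[CH2:1]=[NH+:5][CH2-:2].FC(F)(F)[C:8]1=[CH:3]CCCC1>>FC(F)(F)[C@:8]12CCCC[C@H:3]1[CH2:2][NH:5][CH2:1]2`. C8-C3 drops to a single bond. C1-N5 drops to a single bond as well. N5-C2 is drawn single on both sides, and I leave it at that.

Now I read the partners atom by atom. The dipole has C1 and C2 as its two methylene ends, with N5 between them. N5 carries the formal positive charge and one hydrogen. C2 carries the formal negative charge. The alkene is part of a ring of six atoms. C8 carries the trifluoromethyl group. C3 carries one hydrogen. So C1 goes to the carbon with the trifluoromethyl group, and C2 goes to the carbon with the hydrogen. I walk round the new ring: C1, N5, C2, C3, C8, and back to C1. That makes five atoms, and the new ring shares C8-C3 with the ring of six. C8 ends with four carbon neighbours. C3 ends with three carbon neighbours and its hydrogen. The formal charges on N5 and C2 are gone in the product.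

As drawn, from left to right, this step is a 1,3-dipolar cycloaddition of an azomethine ylide to an alkene. The group on the reacting carbon of the ring sits under the dipole's middle atom, and the ring that holds the reacting double bond points away from that atom.

Now I need my yardsticks. For the energies, unless something else is named, barriers are counted from the complex of the two partners and given in electronic energy, in the gas phase, at B3LYP-D3(BJ)/def2-SVP. For the bonds, by bond order is meant the Wiberg bond order in the IAO basis, by charge the IAO charge. Along the path the bonds change in one stage.

I look at C1 with C8, and at C2 with C3. At 24% of the stretch of the path in which the bonds change, the electronic energy at B3LYP-D3(BJ)/def2-SVP in the gas phase is 3.2 kcal/mol above the complex of the two partners, with C1-C8 at 2.75 Å (bond order 0.11), C2-C3 at 2.63 Å (0.14).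

Where does the transition state lie? The transition state is reached at 37% of the stretch of the path in which the bonds change.

Is it early or late by bond order? The two forming bonds have made 23% of their change in bond order at the transition state, on average: by that measure (under 40% early, over 60% late) it is early; where it lies on the way, in per cent of the stretch, is another measure.

How high is it? That saddle point carries a 3.9 kcal/mol barrier in electronic energy above the complex of the two partners at B3LYP-D3(BJ)/def2-SVP in the gas phase. Beside it stands a 4.4 kcal/mol barrier in electronic energy above the complex of the two partners at ωB97M-V/def2-TZVP//B3LYP-D3(BJ)/def2-SVP in the gas phase.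

I return to C1-C8 and C2-C3. At 48% of the stretch of the path in which the bonds change, the electronic energy at B3LYP-D3(BJ)/def2-SVP in the gas phase is 2.7 kcal/mol above the complex of the two partners, with C1-C8 at 2.45 Å (bond order 0.31), C2-C3 at 2.26 Å (0.41). The path goes on beyond the point at 48% of that stretch: the energy there is still 60.3 kcal/mol above the minimum at the product end of the path. The calculation gives a reaction energy that comes to -57.6 kcal/mol in electronic energy between the minima at the two ends of the path at B3LYP-D3(BJ)/def2-SVP in the gas phase. For steps of this kind the more reliable ωB97M-V/def2-TZVP puts the reaction energy about 9 kcal/mol lower than B3LYP-D3(BJ)/def2-SVP does, which would make it about -67 kcal/mol for this step.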